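`C[S@:7]([CH2:3][C:4](Cl)=[CH2:1])=[N:6]C(=O)c1ccc(C#N)cc1`

Sulfur S7 in `C[S@:7]([CH2:3][C:4](Cl)=[CH2:1])=[N:6]C(=O)c1ccc(C#N)cc1` carries three groups: a methyl group, the methylene C3, and N6 by a double bond. N6 in turn bears a benzoyl group with a cyano group on its ring. Next to C3 stands C4, which carries the chlorine and a double bond to the terminal methylene C1. So C1 and N6 are the two ends of a chain that runs C1, C4, C3, S7, N6.

What does the step do to this chain? The reaction as drawn is `C[S@:7]([CH2:3][C:4](Cl)=[CH2:1])=[N:6]C(=O)c1ccc(C#N)cc1>>C[S:7][N:6](C(=O)c1ccc(C#N)cc1)[CH2:1][C:4](Cl)=[CH2:3]`. On the right, N6 carries the benzoyl group, C1 and S7, while S7 keeps its methyl group and is no longer bonded to C3. The bond C1-N6 forms and C3-S7 breaks. C1-C4 and S7-N6 each drop to a single bond, and C4-C3 rises to a double bond. The chlorine stays on C4. The step drawn here, read from left to right, is a [2,3] rearrangement of an allyl sulfilimine to an N-allyl sulfenamide.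

How high is the saddle point of this step, and how far does that number differ from level to level? The saddle point and the minima on both sides were optimised at B3LYP-D3(BJ)/def2-SVP, and every other level here is a single point on those geometries. What becomes of the barrier at M06-2X/def2-TZVP, and what at ωB97X-D/6-311+G(d,p)? The level is B3LYP-D3(BJ)/def2-SVP in the gas phase, the energies are given in electronic energy and a barrier is counted from the reactant at its lowest located minimum, unless something else is named.

Take the first of the two single points. Going from B3LYP-D3(BJ)/def2-SVP to M06-2X/def2-TZVP//B3LYP-D3(BJ)/def2-SVP, in electronic energy in the gas phase, raises the barrier, counted from the reactant at its lowest located minimum, by 10.5 kcal/mol. Turning to the second single point, going from B3LYP-D3(BJ)/def2-SVP to ωB97X-D/6-311+G(d,p)//B3LYP-D3(BJ)/def2-SVP, in electronic energy in the gas phase, raises the barrier, counted from the reactant at its lowest located minimum, by 7.7 kcal/mol.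

Which barrier stands at each level, once these shifts are known? Counted out level by level, the barrier in electronic energy above the reactant at its lowest located minimum in the gas phase, always with the saddle point and the minima on both sides as optimised at B3LYP-D3(BJ)/def2-SVP, comes to 15.1 kcal/mol at B3LYP-D3(BJ)/def2-SVP, 25.6 kcal/mol at M06-2X/def2-TZVP and 22.8 kcal/mol at ωB97X-D/6-311+G(d,p).

The last question concerns the product, `C=C(Cl)CN(SC)C(=O)c1ccc(C#N)cc1`: what energy separates it from the reactant at each level? The calculation assigns the step a reaction energy that comes to -22.5 kcal/mol between the reactant and the product, each at its lowest located minimum, in electronic energy at B3LYP-D3(BJ)/def2-SVP in the gas phase. The first single point on the same geometries gives a reaction energy that comes to -15.8 kcal/mol between the reactant and the product, each at its lowest located minimum, in electronic energy at M06-2X/def2-TZVP//B3LYP-D3(BJ)/def2-SVP in the gas phase. The second single point leaves a reaction energy that comes to -20.3 kcal/mol between the reactant and the product, each at its lowest located minimum, in electronic energy at ωB97X-D/6-311+G(d,p)//B3LYP-D3(BJ)/def2-SVP in the gas phase.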